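Note to self: start from the drawing. The phenoxy member is `c1ccc(O/[CH:8]=[CH:4]/[O:2][CH2:7][C:5]#[CH:6])cc1` and the tert-butyl member is `CC(C)(C)/[CH:8]=[CH:4]/[O:2][CH2:7][C:5]#[CH:6]`. In both, O2 is bonded to C4 on one side and to C7 on the other; C7 carries the alkyne carbons C5 and C6, and C4 is double-bonded to C8. What differs is the group on C8: a phenoxy oxygen in one, a tert-butyl carbon in the other. That group sits directly on an atom that gains a bond. The phenoxy reaction as drawn is `c1ccc(O/[CH:8]=[CH:4]/[O:2][CH2:7][C:5]#[CH:6])cc1>>c1ccc(O[C@@H:8]([CH:6]=[C:5]=[CH2:7])[CH:4]=[O:2])cc1`. C8-C6 forms and O2-C7 breaks in the same step, C4-O2 and C5-C7 rise to double bonds, C8-C4 drops to a single bond, C5-C6 drops from a triple to a double bond, and the reacting atoms make a ring of six atoms at the transition state.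

The forecaster pictured a polarized transition state, with negative charge on the enol part and positive character on the propargyl part. It reasoned that an oxygen on C8 would steady that charge. A tert-butyl group should offer no such help, and its repulsion against the incoming arm should add to the barrier. The forecaster expected the phenoxy member to have the lower barrier and guessed a size for the gap.

Unless something else is named, an energy here is an electronic energy at ωB97M-V/def2-TZVP on geometries from B3LYP-D3(BJ)/def2-SVP in the gas phase, and a barrier is counted from the reactant at its lowest located minimum. The blind forecast that the phenoxy member would have the lower barrier holds: the barrier in electronic energy above the reactant at its lowest located minimum at ωB97M-V/def2-TZVP//B3LYP-D3(BJ)/def2-SVP in the gas phase for the phenoxy member, 29.6 kcal/mol, is lower than that for the tert-butyl member, 32.7 kcal/mol. On the size of the gap, the blind forecast of 2.5 kcal/mol for the gap by which the phenoxy member would lie below the other, both barriers taken in electronic energy above the reactant at its lowest located minimum at ωB97M-V/def2-TZVP//B3LYP-D3(BJ)/def2-SVP in the gas phase, came out 0.6 kcal/mol too small, which counts as a hit. Taking the two members side by side, the barrier in electronic energy above the reactant at its lowest located minimum at ωB97M-V/def2-TZVP//B3LYP-D3(BJ)/def2-SVP in the gas phase of the tert-butyl member lies 3.1 kcal/mol above that of the phenoxy member.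

Now the two transition states, one question at a time. The charges are IAO charges and the bond orders are of Wiberg's kind, in the IAO basis, at B3LYP-D3(BJ)/def2-SVP. On overall position, the transition state is early in both members. The two members are about the same in the mean share of their change in bond order that the two forming and breaking bonds have made, the charge on O2 and the charge on C6, all at the transition state. In the phenoxy case, at the transition state of the phenoxy member, C8-C6 is less advanced than O2-C7.

How evenly do the two bonds change in each member? The synchronicity at the transition state of the tert-butyl member, 0.88, is larger than that at the transition state of the phenoxy member, 0.72. Next, C8 itself, the atom that holds the varied group: the charge on C8 at the transition state of the tert-butyl member, -0.15 e, is more negative than that at the transition state of the phenoxy member, 0.04 e. C7, the carbon that parts from O2, has its own pair of values: the phenoxy member shows C7 with a charge of -0.14 e at the transition state of the phenoxy member, and the tert-butyl member shows C7 with a charge of -0.12 e at the transition state of the tert-butyl member.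

Where does the step end? The reaction energy in electronic energy between the separate, relaxed molecules of the two sides at ωB97M-V/def2-TZVP//B3LYP-D3(BJ)/def2-SVP in the gas phase for the tert-butyl member, -21.3 kcal/mol, is higher than that for the phenoxy member, -24.5 kcal/mol. Finally, the barrier in electronic energy above the reactant at its lowest located minimum at B3LYP-D3(BJ)/def2-SVP in the gas phase for the tert-butyl member, 28.0 kcal/mol, is higher than that for the phenoxy member, 24.0 kcal/mol.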